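Let us begin with what the two paths have in common. Both leave from one ether, `C/[CH:5]=[CH:8]/[CH2:11][O:2][c:12]1cc[c:1](CO)[cH:3][cH:6]1`, and we read it along the chain: C5 carries the methyl group and is double-bonded to C8, C8 is joined to the methylene carbon C11, C11 is bonded to O2, and O2 is bonded to the ring carbon C12. The ring neighbour of C12 that matters to us is C6, and the hydroxymethyl group stands on C1, reached from C6 through C3.

Now we mark the changes that both paths carry. C6-C5 forms and O2-C11 breaks. C12-O2 rises to a double bond and C11-C8 rises to a double bond. C8-C5 drops to a single bond and C6-C12 drops to a single bond. Further round the ring, C6-C3 drops to a single bond and C3-C1 rises to a double bond. On each path, C6, C5, C8, C11, O2 and C12 make up the six-membered ring of the transition state.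

What separates the paths is the shape of that ring: boat on one, chair on the other. The boat path ends at `[CH2:11]=[CH:8][C@H:5](C)[C@@H:6]1[CH:3]=[C:1](CO)C=C[C:12]1=[O:2]` and the chair path at `[CH2:11]=[CH:8][C@@H:5](C)[C@@H:6]1[CH:3]=[C:1](CO)[CH:7]=[CH:9][C:12]1=[O:2]`. These two structures differ in the configuration at C5, and C6 has one configuration in both.

So we put three questions on the board. How far have the forming and the breaking bond come at each saddle point? How high does each path reach from the shared reactant? And what sets the two transition states apart?

We fix our terms here: the charges are IAO charges and the bond orders are of Wiberg's kind, in the IAO basis, at B3LYP-D3(BJ)/def2-SVP. Take the boat path. Its optimised saddle point shows 2.30 Å for C6-C5 and 2.32 Å for O2-C11 at the boat transition state. Of these two bonds, O2-C11 is further along than C6-C5 at the boat transition state.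

Now the chair path. There the optimised structure has 2.23 Å for C6-C5 and 2.20 Å for O2-C11 at the chair transition state, and at the chair transition state, O2-C11 is further along than C6-C5.

We turn to energies, where the level is ωB97M-V/def2-TZVP//B3LYP-D3(BJ)/def2-SVP in the gas phase and the energies are given in electronic energy, unless something else is named; a barrier is counted from the reactant at its lowest located minimum. Set side by side, from the chair path to the boat path the barrier in electronic energy above the reactant at its lowest located minimum at ωB97M-V/def2-TZVP//B3LYP-D3(BJ)/def2-SVP in the gas phase goes up by 3.2 kcal/mol, from 39.8 kcal/mol to 43.0 kcal/mol. On these barriers, the chair path is favoured over the boat path, of the paths computed. And the two product sides, with their different configurations at C5? The reaction energy in electronic energy between the separate, relaxed molecules of the two sides at ωB97M-V/def2-TZVP//B3LYP-D3(BJ)/def2-SVP in the gas phase on the chair path, 10.1 kcal/mol, and that on the boat path, 10.1 kcal/mol, are about the same.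

Now we put the saddle points next to each other, one bond at a time. For the forming bond, C6-C5 at the chair transition state, 2.23 Å, is shorter than that bond at the boat transition state, 2.30 Å. For the breaking bond, O2-C11 at the boat transition state, 2.32 Å, is longer than that bond at the chair transition state, 2.20 Å. As for position on the path, the transition state is central in both paths. Turning to the atoms at the ends of those two bonds, the two paths are about the same in the charge on C6, the charge on O2, the charge on C11 and the charge on C5, all at the transition state.

We also put up the barriers from the geometry optimisations: the barrier in electronic energy above the reactant at its lowest located minimum at B3LYP-D3(BJ)/def2-SVP in the gas phase on the boat path, 36.2 kcal/mol, is higher than that on the chair path, 34.1 kcal/mol.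

And the O2-C11 distance at the transition state, how does it go with the barrier?

In this pair the lower barrier in electronic energy above the reactant at its lowest located minimum at ωB97M-V/def2-TZVP//B3LYP-D3(BJ)/def2-SVP in the gas phase goes with the shorter O2-C11 distance at the transition state.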